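The reactant `C=[C:5]([C:8](N)=[O:7])[CH2:6]N` can be read directly from its drawing. C5 is an alkene carbon that carries a terminal methylene partner, the primary amide carbon C8 and the saturated carbon C6. C6 in turn bears an amino group. C8 holds a second amino group and the carbonyl oxygen O7. In the product `C=[C:5]=[C:8](N)[O:7][CH2:6]N` the aminomethyl carbon sits on oxygen, and C5 has become the middle carbon of a cumulated pair of double bonds. Four bonds are involved. C6-O7 forms and C6-C5 breaks. C8-C5 rises to a double bond, and C8-O7 drops to a single bond. The reacting atoms C5, C8, O7 and C6 make up a ring of four atoms at the transition state.

From the structures alone, the forecaster reasoned that a shift of a saturated carbon across so small a ring should need charge separation. The forecaster argued that the amino group on C6 could support positive charge on the migrating carbon, while the remaining fragment was expected to spread negative charge over C5, C8 and O7. It reasoned that the carbon-carbon bond should therefore give way ahead of the closure to oxygen. The forecaster pictured a path in two stages, in which the loosened carbon would swing toward oxygen and only then bind. The forecaster judged the product side to be the costlier one, and it expected a late transition state with the barrier that its final line names.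

Before any figure is quoted, two conventions need stating: by bond order is meant the Wiberg bond order in the IAO basis, and what follows is electronic energy at B3LYP-D3(BJ)/def2-SVP in the gas phase wherever nothing else is named, with each barrier counted from the minimum at the reactant end of the path.

The path can now be followed from the reactant end, with attention to the two bonds at C6. 25% into the stretch of the path in which the bonds change, the electronic energy at B3LYP-D3(BJ)/def2-SVP in the gas phase stands at 50.3 kcal/mol above the minimum at the reactant end of the path; C6-O7 is 2.56 Å long (bond order 0.02), C6-C5 is 2.19 Å long (0.67). What to look for next is the top of the profile and the position of C6 between its two partners there. As to location, the transition state lies at 59% of the stretch of the path in which the bonds change. Regarding the character of that saddle point, the blind forecast that the transition state would be late does not hold: judged by how far the bond changes have come, the transition state is central. At this summit, at the transition state, C6-O7 is less advanced than C6-C5.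

The midpoints of the two changes locate them separately on the path. C6-C5 is half changed at 42% of the stretch of the path in which the bonds change, whereas C6-O7 is half changed at 76% of that stretch. Now the sequence. The blind forecast that C6-C5 would change before C6-O7 along the path holds: along the path C6-C5 changes before C6-O7. The forecast that the path would run in two stages does not hold: the path has a single stage.

Beyond the summit, the quantity to watch is the contact between C6 and O7 near the product end. 99% into the stretch of the path in which the bonds change, the electronic energy at B3LYP-D3(BJ)/def2-SVP in the gas phase stands at 54.2 kcal/mol above the minimum at the reactant end of the path; C6-O7 is 1.56 Å long (bond order 0.77), C6-C5 is 2.74 Å long (0.01).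

There remains the height of the profile. The calculation gives a barrier of 80.0 kcal/mol in electronic energy above the minimum at the reactant end of the path at B3LYP-D3(BJ)/def2-SVP in the gas phase. A single-point evaluation on the same geometries yields a barrier of 83.7 kcal/mol in electronic energy above the minimum at the reactant end of the path at ωB97M-V/def2-TZVP//B3LYP-D3(BJ)/def2-SVP in the gas phase. On the matter of height, the blind forecast of 52.0 kcal/mol for the barrier in electronic energy above the minimum at the reactant end of the path at B3LYP-D3(BJ)/def2-SVP in the gas phase lies 28.0 kcal/mol under the calculated value.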